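What can be read off the drawing alone? The reactant `C/[C:8](O)=[N:6]/[C@H:7](C)[OH:9]` has a three-atom spine, C8, N6 and C7. C8 carries a methyl group and a hydroxyl group and is drawn with a double bond to N6. C7 carries a hydrogen, a methyl group and the hydroxyl oxygen O9, and is drawn with a single bond to N6. In the product `C[C:8](O)(/[N:6]=[CH:7]\C)[OH:9]` the oxygen O9 stands on C8, which then holds two hydroxyl groups. The bond C7-O9 breaks and C8-O9 forms. C8-N6 drops to a single bond, and C7-N6 rises to a double bond. The reacting atoms C8, N6, C7 and O9 form a ring of four atoms at the transition state.

What would somebody say who had only these drawings? The forecaster reasoned that a four-membered arrangement across a double bond is costly, and it reasoned that nothing in the molecule or its surroundings eases that cost. A high barrier was therefore expected. The forecaster argued that N6 and the methyl group on C7 could support positive character on C7 as the oxygen departs. The forecaster judged that C8 should accept a further heteroatom reluctantly. The departure from C7 was expected to come before the attachment to C8. The forecaster assumed that the product lies somewhat above the reactant in energy, so the saddle point should sit toward the product side. One saddle point was expected, and the forecaster pictured that no intermediate would appear.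

To test any of this, conventions have to be fixed. On the energies, what follows is electronic energy at B3LYP-D3(BJ)/def2-SVP in the gas phase wherever nothing else is named, with each barrier counted from the minimum at the reactant end of the path. On the bonds, by bond order is meant the Wiberg bond order in the IAO basis, by charge the IAO charge.

Where do the two carbon-oxygen contacts stand at the start of the stretch, and what does the energy amount to there? The computed path shows that at 2% of the stretch of the path in which the bonds change the electronic energy at B3LYP-D3(BJ)/def2-SVP in the gas phase is 33.4 kcal/mol above the minimum at the reactant end of the path, with C8-O9 at 2.29 Å (bond order 0.04), C7-O9 at 1.52 Å (0.89).

The next thing to look at is the top of the path, again through the two distances from O9 and their bond orders. There, at 49% of that stretch the energy is 62.1 kcal/mol, with C8-O9 at 1.95 Å (bond order 0.41), C7-O9 at 1.97 Å (0.43).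

How high is the climb, then? The path's own answer is a barrier of 62.1 kcal/mol in electronic energy above the minimum at the reactant end of the path at B3LYP-D3(BJ)/def2-SVP in the gas phase. A single-point energy on the same geometry yields a barrier of 63.7 kcal/mol in electronic energy above the minimum at the reactant end of the path at ωB97M-V/def2-TZVP//B3LYP-D3(BJ)/def2-SVP in the gas phase. The blind forecast of 45.0 kcal/mol for the barrier in electronic energy above the minimum at the reactant end of the path at B3LYP-D3(BJ)/def2-SVP in the gas phase lies 17.1 kcal/mol under the calculated value.

Where along the bond changes does the saddle point lie? On that question, the blind forecast that the transition state would be late does not hold: judged by how far the bond changes have come, the transition state is central.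

Now the sequence of the two bonds to O9. C7-O9 reaches half of its change at 45% of the stretch of the path in which the bonds change, and C8-O9 reaches half of its change at 54% of that stretch. The blind forecast that C7-O9 would change before C8-O9 along the path has the numbers leaning in its favour: they put C7-O9 ahead, though not by enough on every measure for a firm call.

Last, the number of stages: the forecast that the path would run in one stage holds: along the path the bonds change in one stage.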